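Nitro member: `O=[N+]([O-])/[CH:8]=[CH:6]/[CH:4]=[CH2:7].CC(=O)[C:9](C)=[CH2:2]>>CC(=O)[C@:9]1(C)[C@H:8]([N+](=O)[O-])[CH:6]=[CH:4][CH2:7][CH2:2]1`

Chloro member: `Cl/[CH:8]=[CH:6]/[CH:4]=[CH2:7].CC(=O)[C:9](C)=[CH2:2]>>CC(=O)[C@:9]1(C)[C@H:8](Cl)[CH:6]=[CH:4][CH2:7][CH2:2]1`

The pair shown is made of two reactions of a single class: each time, from left to right as drawn, a Diels-Alder reaction.

Both members have the same second molecule on the left-hand side: a methyl ketone whose C9 carries a methyl group and the acetyl group and is double-bonded to the methylene carbon C2. The other left-hand molecule is, in both, an open chain of four carbons, C7, C4, C6 and C8, drawn with double bonds between C7 and C4 and between C6 and C8, and a single bond between C4 and C6. The right-hand side of each member is one molecule, with a six-membered ring of C2, C7, C4, C6, C8 and C9. Two bonds form: C7-C2 and C8-C9. These close the ring. C2-C9, C7-C4 and C6-C8 each drop to a single bond, and C4-C6 rises to a double bond. The one group that changes is the one on C8: a nitro group, bonded through its nitrogen, in the nitro member, and a chlorine atom in the chloro member. On the left-hand side it sits on the end carbon of the chain, directly on an atom whose bonds change. On the right-hand side its carbon C8 is a ring carbon, the end of the new C8-C9 bond, so the group sits on that bond's atom and one atom away from C9.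

A reaction energy is, for both members, the difference between the separate, relaxed molecules of the two sides, left-hand side subtracted from right-hand side; the reaction energies compared come from the single level B3LYP-D3(BJ)/def2-SVP, for the gas phase; reaction energies are ranked with their signs, the more negative being the lower, and not ranked at 1.0 kcal/mol or less apart; the structures of reactants and products were optimised once, at B3LYP-D3(BJ)/def2-SVP, and their harmonic frequencies come from that level too; free energy is meant at 298.15 K, with each molecule as an ideal gas at 1 atm; both reactions join two molecules into one; the entropy lost with the free motion of two molecules enters only the free energy, with a plus sign.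

In electronic energy, -42.6 kcal/mol is computed as the reaction energy of the nitro member, -43.5 kcal/mol as that of the chloro member; neither is named as the lower, since 0.9 kcal/mol is too close to call.

For the reaction energy in free energy the calculation returns -22.5 kcal/mol for the nitro member and -23.8 kcal/mol for the chloro member: a difference of 1.3 kcal/mol, and the chloro member lies lower.

The difference, the chloro member's reaction energy less the nitro member's, is what a formal exchange would cost or give: the chloro member's reaction forwards together with the nitro member's backwards.

The shifts from electronic energy to free energy are +20.1 kcal/mol (the nitro member) and +19.7 kcal/mol (the chloro member); the difference was -0.9 kcal/mol and becomes -1.3 kcal/mol: a change of 0.4 kcal/mol.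

The count for this class covers 3,577 pairs built from 3,821 reactions: signs aside, the median is 18.9 kcal/mol for a reaction energy's shift and 0.4 kcal/mol for a difference's change, and 0.8 kcal/mol bounds the change in eight pairs out of ten; a lower member can be named in electronic energy in 2,301 pairs: in free energy the same member is lower in 2,071, the other in none, and the call is too close in 230; the pairs counted for the class include this pair.

Given a further pair from this class, carry the difference in electronic energy over unchanged; eight times out of ten the difference in free energy lies within 0.8 kcal/mol of that; the lower member stays the lower in 2,071 of 2,301 pairs that can be ranked; for a single reaction energy the median shift is 18.9 kcal/mol: at least twice a difference's 0.4 kcal/mol; the counts compare one setting with the other and give no verdict on the harmonic treatment.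

This pair's own difference changes by 0.4 kcal/mol between the two settings, within the rule's 0.8 kcal/mol; and a ranking is possible in free energy (the chloro member lower) but not in electronic energy.

How often such an estimate holds was counted on some computed cases of the class; for further cases it may hold less often.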